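Question: take the fragmentation `CC(=O)[C:2](N)([NH2:6])[CH2:7][CH2:8][CH3:3]>>[H]/[N:6]=[C:2](\N)C(C)=O.[CH2:8]=[CH2:7].[CH4:3]` through from the drawn structures to its transition state and its energies.

Which of the four bonds that are made or cut has changed how much at the saddle point of this step?

The reactant `CC(=O)[C:2](N)([NH2:6])[CH2:7][CH2:8][CH3:3]` carries on C2 an acetyl group, two amino groups and a propyl chain made of C7, C8 and C3. The products are the amidine-type imine `[H]/[N:6]=[C:2](\N)C(C)=O`, ethene `[CH2:8]=[CH2:7]` and methane `[CH4:3]`. Reading the two sides against each other gives the list of changes. C2-C7 breaks, which detaches the chain from the substituted carbon. C8-C3 breaks, which detaches the methyl group from the chain. N6-H6 breaks and C3-H6 forms, so the hydrogen of one amino group is found on the methyl carbon in the product. C2-N6 rises to a double bond, and C7-C8 rises to a double bond. The reacting atoms C2, C7, C8, C3, H6 and N6 form a ring of six atoms at the transition state. Three bonds break and one bond forms. What do the distances in that ring look like, and is the hydrogen held by nitrogen or by carbon there?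

The saddle point and the energies are the RGD1 data set's: electronic energies at B3LYP-D3/TZVP in the gas phase, each side as the set optimised it, each molecule on its own. The set assigned the saddle point to this reaction with a trained classifier and reports no path followed from it at a DFT level. Bond orders (Wiberg, IAO basis) and IAO charges are ours, at B3LYP-D3(BJ)/def2-SVP on the set's geometries.

The optimised saddle point has C3-H6 at 1.77 Å and N6-H6 at 1.06 Å and C2-C7 at 2.52 Å and C8-C3 at 2.35 Å at the transition state. For the hydrogen, the bond orders show a bond order of 0.75 for N6-H6 and a bond order of 0.14 for C3-H6. How do the two carbon-carbon cuts stand beside this hydrogen shift? In shares of change, C2-C7 stands at 81% of its change in bond order, and C8-C3 stands at 61% of its change in bond order. For the two bonds to the hydrogen, N6-H6 stands at 19% of its change in bond order, and C3-H6 stands at 14% of its change in bond order. Set against each other, at the transition state, C2-C7 is further along than N6-H6, and C8-C3 is further along than C3-H6 at the transition state. Within the hydrogen shift itself, at the transition state, N6-H6 and C3-H6 are about equally far along. The remaining two bonds of the ring show a bond order of 1.31 for C2-N6 at the transition state and a bond order of 1.57 for C7-C8. Does the saddle point look like the reactant or like the products? Averaged over the ring, the four forming and breaking bonds have made 44% of their change in bond order on average at the transition state, and the saddle point is central. How evenly the changes are spread is expressed by a synchronicity of 0.58 at the transition state.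

How high is the climb for a step that cuts three bonds and makes one? The calculation finds an 83.9 kcal/mol barrier above the reactant. The comparison of the two sides comes out as a 23.4 kcal/mol reaction energy. For the way back, in which methane, ethene and the imine meet again, there is a reverse barrier above the separate products that comes to 60.5 kcal/mol.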